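`Clc1cccc([C:3]#[N+:9][O-:1])c1.C[C:2]#[C:6]Br>>C[c:2]1[o:1][n:9][c:3](-c2cccc(Cl)c2)[c:6]1Br`

`C[Si](C)(C)[C:3]#[N+:9][O-:1].C[C:2]#[C:6]Br>>C[Si](C)(C)[c:3]1[n:9][o:1][c:2](C)[c:6]1Br`

The two reactions shown share their class: either one, taken from left to right as drawn, is a 1,3-dipolar cycloaddition of a nitrile oxide to an alkyne.

Same in both: the alkyne on the left-hand side, with C6-C2 as its triple bond, a methyl group on C2 and bromine on C6. Beside it stands a nitrile oxide, the chain C3, N9, O1, with a triple bond C3-N9, a single bond N9-O1, a positive formal charge on N9 and a negative one on O1. The right-hand side is one molecule, an isoxazole: a five-membered ring of O1, N9, C3, C6 and C2, with no formal charges. Two bonds are new there: C3-C6 forms and O1-C2 forms. No link between labelled atoms is gone, but C3-N9 and C6-C2 are no longer triple; both are ring bonds now.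

The one changed group sits on C3. The 3-chlorophenyl member has a benzene ring there, attached through one ring carbon, with chlorine further off, meta to that carbon. The trimethylsilyl member has silicon there, carrying three methyl groups. On the left-hand side, the group is on the carbon end of the nitrile oxide. On the right-hand side, it is on the ring atom C3, directly on one end of the new C3-C6 bond.

Only the kind of energy changes; level and medium stay B3LYP-D3(BJ)/def2-SVP and the gas phase; either member's reaction energy is a difference between the separate, relaxed molecules of the two sides: right-hand side less left-hand side; which member has the lower, that is the more negative, reaction energy is said only for differences above 1.0 kcal/mol; the structures of reactants and products were optimised once, at B3LYP-D3(BJ)/def2-SVP, and their harmonic frequencies come from that level too; a molecule's zero-point-corrected energy takes in, beside the electronic energy, the energy that its harmonic vibrations keep at absolute zero. The reaction energies in electronic energy are -83.5 kcal/mol (the 3-chlorophenyl member) and -71.9 kcal/mol (the trimethylsilyl member); the 3-chlorophenyl member's reaction energy is the lower of the two, by 11.6 kcal/mol. Taken in the zero-point-corrected energy, the reaction energy is -79.5 kcal/mol in the 3-chlorophenyl member's case and -68.5 kcal/mol in the trimethylsilyl member's; the 3-chlorophenyl member's reaction energy is the lower of the two, by 11.0 kcal/mol. The difference, the trimethylsilyl member's reaction energy less the 3-chlorophenyl member's, is itself a reaction energy: that of a formal exchange, the trimethylsilyl member's reaction run forwards and the 3-chlorophenyl member's run backwards. The shifts from electronic energy to the zero-point-corrected energy are +4.0 kcal/mol (the 3-chlorophenyl member) and +3.4 kcal/mol (the trimethylsilyl member): the difference goes from +11.6 kcal/mol to +11.0 kcal/mol, a change of 0.6 kcal/mol. For 245 counted pairs from 172 reactions of the class, the median sizes are 4.8 kcal/mol for the shift of a reaction energy and 0.2 kcal/mol for the change of a difference; in eight pairs out of ten the change stays at 0.4 kcal/mol or less; ranking is possible in electronic energy for 156 pairs: in the zero-point-corrected energy the ranking comes out the same in 152, opposite in none, too close to call in 4; the pairs counted for the class include this pair. For one more pair from the class, no correction is applied: the difference in electronic energy is taken over in the zero-point-corrected energy, and eight times out of ten that misses by 0.4 kcal/mol or less; the lower member stays the lower in 152 of 156 pairs that can be ranked; for a single reaction energy the median shift is 4.8 kcal/mol: at least twice a difference's 0.2 kcal/mol; what is measured is the change of the kind of energy, not the error of the harmonic treatment. Held against that rule, this pair's difference changes by 0.6 kcal/mol, outside the rule's 0.4 kcal/mol; the 3-chlorophenyl member stays the lower member, in electronic energy and in the zero-point-corrected energy.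

How often such an estimate holds was counted on some computed cases of the class; for further cases it may hold less often.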